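Question: in the step `[H]/N=C(/C)[N:9](O)[CH2:3][CH3:6]>>[H]/N=C(C)\[N+:9](O)=[C-:3]\[H].[CH4:6]`, which bonds change between the named atoms, and how high is its barrier? In the reactant `[H]/N=C(/C)[N:9](O)[CH2:3][CH3:6]`, a single neutral molecule with no ring, the reacting carbon C3 is the methylene carbon of an ethyl group: it bears H3, a second hydrogen, the methyl carbon C6 and the nitrogen N9. N9 carries a hydroxyl group and an imine carbon, and that imine carbon bears a methyl group and a double bond to a nitrogen with one hydrogen. A carbon-hydrogen bond forms, a carbon-carbon bond breaks, a carbon-hydrogen bond breaks and a carbon-nitrogen single bond becomes a double bond: this pattern the step shares with the other members of its class, steps that start from one molecule, all from two public data sets, all recomputed alike. Membership goes by the changing bonds and by which of them share an atom, not by what else the molecule bears; the largest member has 10 non-hydrogen atoms. In this step C3 gives up two of its four neighbours, H3 and C6, and these two end up bonded to each other. C3-H3 breaks, C3-C6 breaks and C6-H3 forms. At the saddle point C3, C6 and H3 form a ring of three atoms, and N9 lies outside that ring. C6 departs with its own three hydrogens and H3 as methane, `C`. C3-N9 rises to a double bond. In the other product, `[H]/[C-:3]=[N+:9](O)/C(C)=N\[H]`, C3 now bears one hydrogen and a formal negative charge, and N9 bears a formal positive charge. On geometries from B3LYP-D3(BJ)/def2-SVP throughout: electronic energies in the gas phase, with barriers from the minimum at the reactant end of the path. This step's barrier reads 82.4 kcal/mol at M06-2X/def2-TZVP and 81.7 kcal/mol at ωB97M-V/def2-TZVP, a move by -0.7 kcal/mol. The class's own record, 94 steps computed alike: a median move of -0.3 kcal/mol, eight of ten from -1.1 kcal/mol to +1.1 kcal/mol: this step lies inside that span. The class's median move is small, -0.3 kcal/mol, so it is the allowance that counts; what carries over to a next step computed alike is the barrier at M06-2X/def2-TZVP plus the class's median, with an allowance of 1.4 kcal/mol, as an estimate of the barrier at ωB97M-V/def2-TZVP: eight of ten or more of the counted steps lay inside. Left as it stands, this step's 82.4 kcal/mol at M06-2X/def2-TZVP lies 0.7 kcal/mol from its barrier at ωB97M-V/def2-TZVP; once the median is added the distance is 0.4 kcal/mol (the sum: 82.1 kcal/mol): within the allowance. This step is itself among the 94 steps counted.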